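I start from what the forecaster saw first: `CO[C@@H]1[C@@H](C=O)[C@@:6]2(C)[N:8]=[CH:2][C@@H:9]1[N:7]=[N:5]2>>CO[C@@H]1[C@@H](C=O)[C:6](C)=[N:8][CH:2]=[CH:9]1.[N:7]#[N:5]`.

The step drawn here, read from left to right, is a retro-Diels-Alder loss of dinitrogen from the bicyclic adduct of an azine and an alkene.

The forecaster reasoned that this extrusion would be thermally demanding. It reasoned that the two carbon-nitrogen bonds were ordinary single bonds to nitrogen not yet triply bonded. The forecaster thought the rigid bicyclic frame would add to that demand.

I stop and read the drawing for myself. Three bridges join C6 and C9. One bridge is N5 and N7. One bridge is N8 and C2. The third bridge is two ring carbons, one with the aldehyde group and one with the methoxy group. C6 carries the methyl group. C9 carries a hydrogen. Two bonds break: C6-N5 and N7-C9. N5-N7 rises to a triple bond in dinitrogen. C6-N8 rises to a double bond. C9-C2 rises to a double bond. C2-N8 drops to a single bond. The ring that stays behind has six atoms.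

Now back to the forecaster on the two breaking bonds. The forecaster reasoned that C6-N5 should stretch the more because C6 was fully substituted and next to N8. The forecaster expected cleavage there to build radical character stabilised by nitrogen. The forecaster expected N7-C9 to stretch somewhat less because C9 was a secondary carbon. The forecaster concluded that both bonds would be substantially but incompletely broken at the transition state. It reasoned that N5-N7 would still be short of triple-bond length there. The forecaster expected a transition state midway along the path.

That is the whole forecast. I turn to the calculation, and I fix the convention before any energy: unless the sentence names something else, read every energy as free energy (harmonic, 1 atm) at B3LYP-D3(BJ)/def2-SVP in the gas phase and every barrier as measured from the minimum at the reactant end of the path.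

I look for the saddle point. The calculation locates one with a single imaginary frequency of 488i cm-1. The path runs in one stage.

How high is it? The climb comes out as a barrier of 4.1 kcal/mol above the minimum at the reactant end of the path, in free energy (harmonic, 1 atm) at B3LYP-D3(BJ)/def2-SVP in the gas phase. The blind forecast of 33.0 kcal/mol for the barrier in free energy (harmonic, 1 atm) above the minimum at the reactant end of the path at B3LYP-D3(BJ)/def2-SVP in the gas phase was 28.9 kcal/mol too high.

For the whole step I write down a reaction energy that comes to -43.6 kcal/mol between the minima at the two ends of the path, in free energy (harmonic, 1 atm) at B3LYP-D3(BJ)/def2-SVP in the gas phase.

Geometry is next, one bond at a time. The optimised structures have C6-N5 measuring 1.53 Å at the reactant end of the path and C6-N5 measuring 1.81 Å at the transition state. The forecast of 2.15 Å for C6-N5 was 0.34 Å too long.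

I take the second breaking bond now. Here the structures have N7-C9 measuring 1.51 Å at the reactant end of the path and N7-C9 measuring 1.82 Å at the transition state. The forecast of 1.95 Å for N7-C9 was 0.13 Å too long, which counts as a hit.

Lengths alone leave me short of a position on the path, so I need electrons. I fix one definition here: the bond orders are of Wiberg's kind, in the IAO basis and the charges are IAO charges.

For the breaking pair I read a C6-N5 bond order of 0.57 at the transition state and an N7-C9 bond order of 0.59. The departing nitrogens show an N5-N7 bond order of 2.33. The ring shows a C6-N8 bond order of 1.24, a C9-C2 bond order of 1.23 and a C2-N8 bond order of 1.60.

I check the charges, each beside its starting value. The methyl-bearing carbon has a charge of 0.19 e on C6 at the reactant end of the path and a charge of 0.18 e on C6 at the transition state. In the bridge I note a charge of -0.11 e on N5 at the reactant end of the path and a charge of -0.08 e on N5 at the transition state. Its partner nitrogen has a charge of -0.08 e on N7 at the reactant end of the path and a charge of -0.05 e on N7 at the transition state.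

One last measure remains: how far along are the two bonds? At the transition state, N7-C9 and C6-N5 are about equally far along. The step has a synchronicity of 1.00 at the transition state. The two breaking bonds have made 37% of their change in bond order on average at the transition state.

As to the place of the saddle point on the path, the blind forecast that the transition state would be central does not hold: the transition state is early.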